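What could the forecaster see, and what not? It saw the drawn structures, the list of bonds that change, and the question asked; no energy, length or bond order of the saddle point was before it. The reactant is `CC(C)(C)NC(N)O`, written with its labels as `C[C:3](C)([NH:2][CH:8](N)[OH:4])[CH3:7]`. It falls apart into three molecules: `C[C:3](C)=[NH:2]`, `N[CH:8]=[O:4]` and `[CH4:7]`. Reading the drawings, the hydroxyl hydrogen H4 leaves O4, and the bond C7-H4 forms. The bond C3-C7 breaks, which frees the methyl carbon. The bond C8-N2 breaks as well. C8-O4 rises to a double bond, and C3-N2 rises to a double bond. The reacting atoms H4, O4, C8, N2, C3 and C7 form a ring of six atoms at the transition state.

How would one reason from that alone? The forecaster reasoned that the cost would lie with the atom that takes up the hydrogen. It argued that a saturated methyl carbon should be a poor place for a hydrogen to go, since a carbon-carbon single bond would have to give way to release it. The forecaster thought that the departing methyl would have nothing to steady any radical or anionic character. It reasoned that the oxygen should give up its hydrogen readily as the carbonyl group grows, and that the nitrogen lone pair would help to push the C8-N2 bond apart. The forecaster judged that these aids would not make up for the carbon-carbon cleavage. A very costly step was expected, with a late transition state. Both C8-N2 and O4-H4 were expected to be strongly stretched there.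

What has to be known first is the geometry. Where does the hydrogen start, and where is it at the top? The optimised structures have O4-H4 measuring 0.97 Å at the reactant end of the path and O4-H4 measuring 1.24 Å at the transition state. On this distance, the forecast of 1.35 Å for O4-H4 came out 0.11 Å too long, which counts as a hit. Its new partner is found with C7-H4 measuring 1.37 Å. Now the link between the two halves: the calculation shows C8-N2 measuring 1.45 Å at the reactant end of the path and C8-N2 measuring 1.60 Å at the transition state. The forecast of 2.00 Å for C8-N2 came out 0.40 Å too long. The methyl carbon's old bond goes from C3-C7 measuring 1.54 Å at the reactant end of the path to C3-C7 measuring 2.35 Å at the transition state.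

Lengths alone do not say how far each bond has come. For what follows, bond orders are Wiberg bond orders in the IAO basis and charges are IAO charges, at B3LYP-D3(BJ)/def2-SVP. In these terms C3-C7 stands at 71% of its change in bond order at the transition state, while C8-N2 stands at 26% of its change in bond order. For the hydrogen, O4-H4 stands at 52% of its change in bond order and C7-H4 stands at 47% of its change in bond order. Does charge collect on the methyl carbon? The analysis puts -0.39 e on C7 at the reactant end of the path and -0.62 e on C7 at the transition state. Over the whole set, on average the four forming and breaking bonds stand at 49% of their change in bond order. As to where the saddle point lies on the path, the blind forecast that the transition state would be late does not hold: this is a central transition state.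

How high is it, and counted from where? By convention, barriers are counted from the minimum at the reactant end of the path; unless something else is named they are given in electronic energy, in the gas phase, at M06-2X/def2-TZVP//B3LYP-D3(BJ)/def2-SVP. The two ends of the path are separated by a reaction energy in electronic energy between the minima at the two ends of the path at M06-2X/def2-TZVP//B3LYP-D3(BJ)/def2-SVP in the gas phase that comes to -1.2 kcal/mol. Does the choice of functional matter? With the saddle point and the minima on both sides kept as optimised at B3LYP-D3(BJ)/def2-SVP, the barrier in electronic energy above the minimum at the reactant end of the path in the gas phase comes to 56.8 kcal/mol at B3LYP-D3(BJ)/def2-SVP, 63.1 kcal/mol at ωB97M-V/def2-TZVP and 63.3 kcal/mol at M06-2X/def2-TZVP. Against the last of these values, the blind forecast of 75.0 kcal/mol for the barrier in electronic energy above the minimum at the reactant end of the path at M06-2X/def2-TZVP//B3LYP-D3(BJ)/def2-SVP in the gas phase came out 11.7 kcal/mol too high.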